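Let us begin with what the forecaster could see, and what it could not. It had the two structures, `O=C=CC1NO1` going to `O=c1cc[nH]o1`, the list of bonds that change, and the question. It had no number from any calculation.

We put the labelled reaction on the board: `N1[O:7][CH:1]1[CH:5]=[C:6]=[O:3]>>[nH]1[o:7][c:6](=[O:3])[cH:5][cH:1]1`. The reactant has a three-membered ring made of the nitrogen, O7 and C1. On C1 hangs a chain, C5 and then C6, and C6 carries O3. In the product O7 is bonded to C6 and the ring has five members. So C6-O7 forms and C1-O7 breaks, while the nitrogen keeps its bonds to both C1 and O7. The oxygen walks from one end of the C1, C5, C6 chain to the other.

How did the forecaster get from there to numbers? The forecaster reasoned that the carbon-oxygen bond of the small ring was weak, so that stretching it should cost little. It thought that C6 would readily accept a lone pair from O7. The forecaster pictured the new bond starting to form while the old one lengthened, and it expected the nitrogen lone pair to steady whatever positive character developed at C1. The forecaster argued that opening the small ring and closing a conjugated five-membered one should release a great deal of energy. From that release it inferred that the saddle point should lie toward the reactant side, with the breaking bond stretched only somewhat and the forming bond still long. The easy stretch and the ready acceptor led the forecaster to expect an easy climb.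

Now we turn to the optimised saddle point, where the reacting atoms C1, C5, C6 and O7 form a ring of four atoms. For the forming bond the calculation finds C6-O7 at 2.08 Å at the transition state, on its way to C6-O7 at 1.42 Å at the product end of the path. The blind forecast of 2.05 Å for C6-O7 at the transition state is 0.03 Å shorter than the calculated value and counts as a hit. The breaking bond starts with C1-O7 at 1.39 Å at the reactant end of the path, and the saddle point has C1-O7 at 1.85 Å at the transition state. On this second distance, the forecast of 1.90 Å for C1-O7 is 0.05 Å longer than the calculated value and counts as a hit.

Distances are one measure of how far the bonds have come, and bond orders are another. A word on terms: by bond order is meant the Wiberg bond order in the IAO basis, by charge the IAO charge, at B3LYP-D3(BJ)/def2-SVP. In these terms C6-O7 has covered 31% of the way to its product bond order at the transition state, and C1-O7 has covered 58% of the way to its product bond order. Across the pair, the two forming and breaking bonds have made 45% of their change in bond order on average. As to where that puts the saddle point along the path, the blind forecast that the transition state would be early does not hold: the saddle point is central.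

What remains is the height of the climb, and for that we need a convention: energies are given in electronic energy at ωB97M-V/def2-TZVP//B3LYP-D3(BJ)/def2-SVP in the gas phase, unless something else is named, and a barrier is counted from the minimum at the reactant end of the path. The end of the path is reached with a -43.8 kcal/mol reaction energy in electronic energy between the minima at the two ends of the path at ωB97M-V/def2-TZVP//B3LYP-D3(BJ)/def2-SVP in the gas phase. For the climb itself the computed result is a barrier of 35.0 kcal/mol in electronic energy above the minimum at the reactant end of the path at ωB97M-V/def2-TZVP//B3LYP-D3(BJ)/def2-SVP in the gas phase. The blind forecast of 18.0 kcal/mol for the barrier in electronic energy above the minimum at the reactant end of the path at ωB97M-V/def2-TZVP//B3LYP-D3(BJ)/def2-SVP in the gas phase lies 17.0 kcal/mol under the calculated value.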